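Let us start with what sits on the reacting atoms.

Here is the step on the board: `CC[CH:5]=[N+:1]=[N-:8].CO[C:4]#[CH:3]>>CC[C@@H:5]1[N:1]=[N:8][C:4](OC)=[CH:3]1`. On the left, C5 carries an ethyl group and one hydrogen and is joined to N1, and N1 is joined to the end atom N8. In the other molecule, C4 carries a methoxy group, and C3, its partner in the triple bond, carries one hydrogen. On the right we read two new bonds, C5-C3 and N8-C4. They close a five-membered ring of C5, N1, N8, C4 and C3. The ethyl group stays on C5 and the methoxy group stays on C4. C5-N1 drops to a single bond, and C3-C4 is drawn triple on the left and double on the right.

As drawn, from left to right, this step is a 1,3-dipolar cycloaddition of a diazo compound to an alkyne.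

We work from one set of structures. The saddle point and the minima on both sides are optimised at B3LYP-D3(BJ)/def2-SVP, and at that saddle point the reacting atoms form a ring of five atoms. Then B3LYP-D3(BJ)/def2-TZVP and PBE0-D3(BJ)/def2-TZVP come in as single points on those structures. What do we want to ask? How high is the barrier at the geometry's own level? What does each single point give for it, and how many kilocalories lie between each of them and the geometry's own level?

One convention for the board: unless the sentence names something else, read every energy as electronic energy at B3LYP-D3(BJ)/def2-SVP in the gas phase and every barrier as measured from the separated molecules.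

The calculation opens with a barrier of 11.2 kcal/mol in electronic energy above the separated molecules at B3LYP-D3(BJ)/def2-SVP in the gas phase. The first single point shows a barrier of 13.8 kcal/mol in electronic energy above the separated molecules at B3LYP-D3(BJ)/def2-TZVP//B3LYP-D3(BJ)/def2-SVP in the gas phase. The second single point, with another functional on that basis set, shows a barrier of 12.9 kcal/mol in electronic energy above the separated molecules at PBE0-D3(BJ)/def2-TZVP//B3LYP-D3(BJ)/def2-SVP in the gas phase.

Now the whole step, from the two molecules on the left to the ring on the right. For the geometry's own level we write down a -66.0 kcal/mol reaction energy in electronic energy between the separate, relaxed molecules of the two sides at B3LYP-D3(BJ)/def2-SVP in the gas phase. The first single point comes out with a -61.1 kcal/mol reaction energy in electronic energy between the separate, relaxed molecules of the two sides at B3LYP-D3(BJ)/def2-TZVP//B3LYP-D3(BJ)/def2-SVP in the gas phase. The second comes out with a -71.8 kcal/mol reaction energy in electronic energy between the separate, relaxed molecules of the two sides at PBE0-D3(BJ)/def2-TZVP//B3LYP-D3(BJ)/def2-SVP in the gas phase.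

Last, we set the barriers against the geometry's own level, taking the single points in the order we used. For the first, in electronic energy in the gas phase, the change from B3LYP-D3(BJ)/def2-SVP to B3LYP-D3(BJ)/def2-TZVP//B3LYP-D3(BJ)/def2-SVP raises the barrier, counted from the separated molecules, by 2.6 kcal/mol. For the second, in electronic energy in the gas phase, the change from B3LYP-D3(BJ)/def2-SVP to PBE0-D3(BJ)/def2-TZVP//B3LYP-D3(BJ)/def2-SVP raises the barrier, counted from the separated molecules, by 1.7 kcal/mol.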